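`CO[c:7]1o[cH:4][cH:8][cH:5]1.C1CC1[CH:9]=[O:1]`

As drawn, the reacting carbon C7 of `CO[c:7]1o[cH:4][cH:8][cH:5]1` carries a methoxy group and is bonded to the ring oxygen. C4, on the other side of that oxygen, carries a hydrogen. C5 and C8, the two ring carbons between them, each bear a hydrogen and no further substituent. The partner, `C1CC1[CH:9]=[O:1]`, is cyclopropanecarbaldehyde: its carbonyl carbon C9 carries a hydrogen and a cyclopropyl group, and its oxygen O1 is bonded to C9 alone.

C7-C9 forms between the methoxy-bearing ring carbon and the carbonyl carbon, and C4-O1 forms between the hydrogen-bearing ring carbon and the carbonyl oxygen. No bond breaks. Within the furan, C7-C5 drops to a single bond, C8-C4 drops to a single bond, and C5-C8 rises to a double bond. In the aldehyde unit, C9-O1 drops to a single bond.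

The product, `CO[C@:7]12[CH:5]=[CH:8][C@H:4]([O:1][C@H:9]1C1CC1)O2`, is a bicyclic compound with C7 and C4 as its bridgeheads. Three bridges join these two carbons: the furan oxygen, the unit of C5 and C8, and the unit of C9 and O1. The five-membered ring of the furan remains, now with one double bond in place of two, and the ring of C7, C5, C8, C4, O1 and C9 has six atoms. The methoxy group ends up on the bridgehead C7, which is bonded to two oxygens and two carbons. The bridgehead C4 keeps its hydrogen and is bonded to two oxygens. The cyclopropyl group stays on C9, which also keeps its hydrogen and is bonded to O1 and C7. The drawn product has a defined configuration at C7, C4 and C9.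

For this reaction's class there is a card, counted over 32 reactions that we computed ourselves; as drawn, each is a hetero-Diels-Alder reaction of a diene with a heterodienophile, and each has a path that joins its two ends; all of them are computed here along the path that takes the exo approach, and pair a furan with an aliphatic aldehyde. At ωB97M-V/def2-TZVP//B3LYP-D3(BJ)/def2-SVP in the gas phase, all energies are electronic; a barrier counts from the separated molecules. From 15.7 kcal/mol to 29.3 kcal/mol run the middle eight tenths of the card's barriers; the median of all is 26.4 kcal/mol. Tried on its own members, each left out in turn, the median of the others misses the calculated barrier by 4.7 kcal/mol on the mean; 38% of these estimates lie within two kcal/mol. For this reaction the estimate, the median of the other members, is 26.3 kcal/mol. The calculation gives a barrier of 30.6 kcal/mol. Among the card's barriers this one lies over the upper end of the span that holds eight of ten. The estimate came out 4.3 kcal/mol too low, a miss about as large as the card's mean error of 4.7 kcal/mol. At the saddle point, C7-C9 measures 1.82 Å to 1.96 Å in eight of ten of the card's reactions, 1.86 Å by the card's estimate and 1.95 Å in the calculation; C4-O1 measures 1.90 Å to 2.10 Å in eight of ten of the card's reactions, 2.01 Å by the card's estimate and 1.94 Å in the calculation. Judged by how far the bond changes have come, the transition state is central.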